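`COC(=O)[N-:8][N+:7](C)=[CH2:2].c1cc(C[C:6]#[CH:1])co1`

What does exchanging the methoxy group of the acyl unit on N8 for a trifluoromethyl group do to the barrier and the transition state of this cycloaddition with an alkyne?

In `COC(=O)[N-:8][N+:7](C)=[CH2:2]`, N8 bears the formal negative charge and the acyl group, N7 bears the formal positive charge and a methyl group, and C2 is a methylene end doubly bonded to N7. In the alkyne `c1cc(C[C:6]#[CH:1])co1`, C6 carries the furylmethyl group and C1 carries hydrogen. The reaction as drawn, `COC(=O)[N-:8][N+:7](C)=[CH2:2].c1cc(C[C:6]#[CH:1])co1>>COC(=O)[N:8]1[N:7](C)[CH2:2][C:6](Cc2ccoc2)=[CH:1]1`, forms C2-C6 and N8-C1. C2-N7 drops to a single bond and C1-C6 drops from a triple to a double bond in the same step. The trifluoromethyl member has `[CH2:2]=[N+:7](C)[N-:8]C(=O)C(F)(F)F` as its partner for the same alkyne. The varied group stands on the carbonyl carbon, and that carbon stands on N8: the change sits beyond the neighbour of a reacting atom.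

The forecaster reasoned that a trifluoroacetyl group would drain the negative charge into its carbonyl more strongly than a methoxycarbonyl group. It expected both frontier orbitals of that partner to be lowered. Lowering the empty orbital around C2 should strengthen the donation from the alkyne. The forecaster expected this gain to outweigh a weaker nucleophile at N8. It expected the trifluoromethyl member to have the lower barrier. It also expected the relay through a carbonyl and a nitrogen to damp the gap.

Here the level is ωB97M-V/def2-TZVP//B3LYP-D3(BJ)/def2-SVP in the gas phase, energies are told in electronic energy and a barrier is measured from the separated molecules, save where something else is named. On the order of the two barriers, the blind forecast that the trifluoromethyl member would have the lower barrier does not hold: the barrier in electronic energy above the separated molecules at ωB97M-V/def2-TZVP//B3LYP-D3(BJ)/def2-SVP in the gas phase for the methoxy member, 6.0 kcal/mol, is lower than that for the trifluoromethyl member, 11.3 kcal/mol. As for the size of the gap, the blind forecast of 2.0 kcal/mol for the gap by which the trifluoromethyl member would lie below the other, both barriers taken in electronic energy above the separated molecules at ωB97M-V/def2-TZVP//B3LYP-D3(BJ)/def2-SVP in the gas phase, came out 7.3 kcal/mol too large. In the calculation, the barrier in electronic energy above the separated molecules at ωB97M-V/def2-TZVP//B3LYP-D3(BJ)/def2-SVP in the gas phase of the trifluoromethyl member lies 5.3 kcal/mol above that of the methoxy member.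

Now the two transition states. Charges are IAO charges and bond orders are Wiberg bond orders in the IAO basis, at B3LYP-D3(BJ)/def2-SVP. The transition state is early in both members. The bond at the acyl nitrogen is N8-C1, and its partner is C2-C6. C2-C6 and N8-C1 are about equally far along at the transition state of the methoxy member. For how evenly the two bonds change, the synchronicity at the transition state of the methoxy member, 0.93, is larger than that at the transition state of the trifluoromethyl member, 0.82. The two members are about the same in the mean share of their change in bond order that the two forming bonds have made, the charge on N8, the charge on C6 and the charge on C1, all at the transition state. At the methylene carbon, the charge on C2 at the transition state of the methoxy member, -0.16 e, is more negative than that at the transition state of the trifluoromethyl member, -0.13 e.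

The step ends in the ring product, `COC(=O)N1C=C(Cc2ccoc2)CN1C` for the methoxy member and `CN1CC(Cc2ccoc2)=CN1C(=O)C(F)(F)F` for the other. For the energy of that end point, the reaction energy in electronic energy between the separate, relaxed molecules of the two sides at ωB97M-V/def2-TZVP//B3LYP-D3(BJ)/def2-SVP in the gas phase for the trifluoromethyl member, -59.9 kcal/mol, is higher than that for the methoxy member, -68.3 kcal/mol. For comparison, the barrier in electronic energy above the separated molecules at B3LYP-D3(BJ)/def2-SVP in the gas phase for the methoxy member, 0.7 kcal/mol, is lower than that for the trifluoromethyl member, 5.1 kcal/mol.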